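`FC(F)[CH2:7][OH:9].Fc1ccccc1[N:5]=[CH2:6]`

H7-C6 and H9-N5 have to form, and H7-C7 and O9-H9 have to break, in `FC(F)[CH2:7][OH:9].Fc1ccccc1[N:5]=[CH2:6]>>FC(F)[CH:7]=[O:9].Fc1ccccc1[NH:5][CH3:6]`. Reading the drawing: H7 leaves C7 for C6, and H9 leaves O9 for N5. C7-O9 rises to a double bond and C6-N5 drops to a single bond. C7 carries the difluoromethyl group, N5 carries a fluorinated benzene ring, and neither group holds a bond that changes in the drawing.

As drawn, from left to right, this step is an uncatalysed transfer of two hydrogens from an alcohol to an imine.

Open points for later me: how high is the saddle point above the starting materials? Does that height stay put when the kind of energy changes? And what happens to it when the zero moves from the separated molecules to the complex they form?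

Convention for these notes: unless the sentence names something else, read every energy as electronic energy at ωB97M-V/def2-TZVP on geometries from B3LYP-D3(BJ)/def2-SVP in the gas phase and every barrier as measured from the separated molecules. On that convention the calculation gives the step a 27.5 kcal/mol barrier at ωB97M-V/def2-TZVP//B3LYP-D3(BJ)/def2-SVP in the gas phase, in electronic energy, above the separated molecules.

Now walk through the kinds of energy one at a time, keeping the separated molecules as the zero. With zero-point energy the step carries a 25.7 kcal/mol barrier at ωB97M-V/def2-TZVP//B3LYP-D3(BJ)/def2-SVP in the gas phase, in electronic energy with zero-point energy, above the separated molecules. Enthalpy comes next, with a 25.0 kcal/mol barrier at ωB97M-V/def2-TZVP//B3LYP-D3(BJ)/def2-SVP in the gas phase, in enthalpy, above the separated molecules. Harmonic free energy brings a 38.4 kcal/mol barrier at ωB97M-V/def2-TZVP//B3LYP-D3(BJ)/def2-SVP in the gas phase, in free energy (harmonic, 1 atm), above the separated molecules.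

Reminder on the next refinement: each vibration's entropy is taken between that of a harmonic oscillator and that of a free rotor, the softer the vibration the closer to the rotor, while the vibrational energy terms stay harmonic. That treatment gives the step a 39.4 kcal/mol barrier at ωB97M-V/def2-TZVP//B3LYP-D3(BJ)/def2-SVP in the gas phase, in free energy (low modes after Grimme, 1 atm), above the separated molecules.

The standard state is the remaining switch on this axis. Switching it in the harmonic case gives a 36.5 kcal/mol barrier at ωB97M-V/def2-TZVP//B3LYP-D3(BJ)/def2-SVP in the gas phase, in free energy (harmonic, 1 M), above the separated molecules. The Grimme counterpart is a 37.5 kcal/mol barrier at ωB97M-V/def2-TZVP//B3LYP-D3(BJ)/def2-SVP in the gas phase, in free energy (low modes after Grimme, 1 M), above the separated molecules.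

Then the other axis: where does the count start? The separated molecules are one zero, and the complex of the two partners is another. Counted from the complex of the two partners the barrier in electronic energy at B3LYP-D3(BJ)/def2-SVP in the gas phase is 13.7 kcal/mol higher than counted from the separated molecules. One caution: in a basis of this size each partner borrows the other's basis functions once the two are close, which lowers the complex and the transition state by a few kcal/mol against the separated molecules (basis-set superposition). From the complex, the step carries a 35.3 kcal/mol barrier at ωB97M-V/def2-TZVP//B3LYP-D3(BJ)/def2-SVP in the gas phase, in electronic energy, above the complex of the two partners. The Grimme treatment from that zero brings a 33.8 kcal/mol barrier at ωB97M-V/def2-TZVP//B3LYP-D3(BJ)/def2-SVP in the gas phase, in free energy (low modes after Grimme, 1 atm), above the complex of the two partners.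

Where does the step lead? The step has a 3.4 kcal/mol reaction energy at ωB97M-V/def2-TZVP//B3LYP-D3(BJ)/def2-SVP in the gas phase, in electronic energy, between the minima at the two ends of the path. The path shows a 3.6 kcal/mol reaction energy at B3LYP-D3(BJ)/def2-SVP in the gas phase, in electronic energy, between the minima at the two ends of the path.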